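Start with the drawn reactant, `O=[C:5]1N[CH:4]2N[C:9]1(O)[CH2:3][CH2:8]2`. The two carbons that matter in the core are C4 and C9, the bridgeheads of a bicyclic frame. C4 carries one hydrogen and sits between two ring nitrogens. C9 carries a hydroxyl group, one of those same nitrogens, and the carbonyl carbon C5, which in turn is bonded to the other nitrogen as an amide. The remaining bridge is a chain of two methylene groups, C3 attached to C9 and C8 attached to C4.

The step is written `O=[C:5]1N[CH:4]2N[C:9]1(O)[CH2:3][CH2:8]2>>[CH2:3]=[CH2:8].[O-][c:5]1[nH+][cH:4][nH][c:9]1O`. The two-carbon bridge leaves as ethylene, `[CH2:3]=[CH2:8]`. For that, C4-C8 breaks and C9-C3 breaks, while C3-C8 rises to a double bond and the C=O bond at C5 drops to a single bond. What stays is a five-membered ring drawn with separated formal charges, `[O-][c:5]1[nH+][cH:4][nH][c:9]1O`, still holding the hydroxyl group on C9 and now a negatively charged oxygen on C5.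

In the calculation the reacting atoms form a ring of five atoms at the saddle point. That saddle point and the minima on both sides of it were optimised at B3LYP-D3(BJ)/def2-SVP, and every other level named below is a single point on those same geometries.

Two ring bonds are given up and a charge-separated product is made. How high is the barrier for that, and how much energy does the step cost between its end points? And how much do these numbers move when the level is changed? A word on bookkeeping comes before any number: barriers are counted from the minimum at the reactant end of the path; unless something else is named they are given in electronic energy, in the gas phase, at B3LYP-D3(BJ)/def2-SVP.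

At the geometry's own level the saddle point stands for a 43.7 kcal/mol barrier in electronic energy above the minimum at the reactant end of the path at B3LYP-D3(BJ)/def2-SVP in the gas phase. The cost of the step comes out as a 37.7 kcal/mol reaction energy in electronic energy between the minima at the two ends of the path at B3LYP-D3(BJ)/def2-SVP in the gas phase.

Next in line is the same combination with the dispersion term left off, where the calculation finds a 44.4 kcal/mol barrier in electronic energy above the minimum at the reactant end of the path at B3LYP/def2-SVP//B3LYP-D3(BJ)/def2-SVP in the gas phase. As for the shift, set against B3LYP-D3(BJ)/def2-SVP, B3LYP/def2-SVP//B3LYP-D3(BJ)/def2-SVP moves the barrier, counted from the minimum at the reactant end of the path, by 0.7 kcal/mol, which counts as about the same, both in electronic energy in the gas phase. The end points are separated here by a 36.2 kcal/mol reaction energy in electronic energy between the minima at the two ends of the path at B3LYP/def2-SVP//B3LYP-D3(BJ)/def2-SVP in the gas phase.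

Then come the two levels with the other basis set. One of them returns a 50.3 kcal/mol barrier in electronic energy above the minimum at the reactant end of the path at M06-2X/def2-TZVP//B3LYP-D3(BJ)/def2-SVP in the gas phase, beside a 41.0 kcal/mol reaction energy in electronic energy between the minima at the two ends of the path at M06-2X/def2-TZVP//B3LYP-D3(BJ)/def2-SVP in the gas phase. Set against B3LYP-D3(BJ)/def2-SVP, M06-2X/def2-TZVP//B3LYP-D3(BJ)/def2-SVP raises the barrier, counted from the minimum at the reactant end of the path, by 6.6 kcal/mol, both in electronic energy in the gas phase.

For the remaining level the result is a 54.5 kcal/mol barrier in electronic energy above the minimum at the reactant end of the path at ωB97M-V/def2-TZVP//B3LYP-D3(BJ)/def2-SVP in the gas phase, with a 45.8 kcal/mol reaction energy in electronic energy between the minima at the two ends of the path at ωB97M-V/def2-TZVP//B3LYP-D3(BJ)/def2-SVP in the gas phase. Set against B3LYP-D3(BJ)/def2-SVP, ωB97M-V/def2-TZVP//B3LYP-D3(BJ)/def2-SVP raises the barrier, counted from the minimum at the reactant end of the path, by 10.7 kcal/mol, both in electronic energy in the gas phase.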